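Look first at what is drawn. Take `CO[C:1](C)=[C:8]=O`: C1 carries a methoxy group and a methyl group and is double-bonded to C8, and C8 in turn is double-bonded to its own oxygen. Now take `COC(=O)OC[CH:4]=[O:6]`: C4 is the aldehyde carbon, double-bonded to O6, and right next to it sits a methylene carrying a methyl carbonate group. What has to change? Two new bonds form, C1-C4 and C8-O6. C1-C8 drops to a single bond, and C4-O6 drops to a single bond. The product, `COC(=O)OC[C@H]1OC(=O)[C@]1(C)OC`, is drawn with a four-membered ring.

The saddle point of this step and the minima on both sides were optimised at B3LYP-D3(BJ)/def2-SVP. Every other level you meet today is a single point on those structures. So two questions are open. How high is the barrier at each level? And how far apart do the levels put it? One convention comes before any energy: what follows is electronic energy at B3LYP-D3(BJ)/def2-SVP in the gas phase wherever nothing else is named, with each barrier counted from the separated molecules.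

Let us take the shifts before the barriers. Begin with the level that changes the functional and keeps the basis set. Going from B3LYP-D3(BJ)/def2-SVP to PBE0-D3(BJ)/def2-SVP//B3LYP-D3(BJ)/def2-SVP, in electronic energy in the gas phase, moves the barrier, counted from the separated molecules, by 0.8 kcal/mol, which counts as about the same. What comes with another functional and another basis set? Going from B3LYP-D3(BJ)/def2-SVP to M06-2X/6-31G(d)//B3LYP-D3(BJ)/def2-SVP, in electronic energy in the gas phase, raises the barrier, counted from the separated molecules, by 3.3 kcal/mol. Now the remaining level, which again differs in both. Going from B3LYP-D3(BJ)/def2-SVP to ωB97M-V/def2-TZVP//B3LYP-D3(BJ)/def2-SVP, in electronic energy in the gas phase, raises the barrier, counted from the separated molecules, by 5.6 kcal/mol.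

So what are the barriers themselves? Your starting point is a 9.3 kcal/mol barrier in electronic energy above the separated molecules at B3LYP-D3(BJ)/def2-SVP in the gas phase. Keep the same order of levels. The calculation then yields an 8.4 kcal/mol barrier in electronic energy above the separated molecules at PBE0-D3(BJ)/def2-SVP//B3LYP-D3(BJ)/def2-SVP in the gas phase. Next comes a 12.6 kcal/mol barrier in electronic energy above the separated molecules at M06-2X/6-31G(d)//B3LYP-D3(BJ)/def2-SVP in the gas phase. The remaining single point gives you a 14.8 kcal/mol barrier in electronic energy above the separated molecules at ωB97M-V/def2-TZVP//B3LYP-D3(BJ)/def2-SVP in the gas phase.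

And the two ends of the step, the starting molecules and the product? Here you begin with a reaction energy in electronic energy between the separate, relaxed molecules of the two sides at B3LYP-D3(BJ)/def2-SVP in the gas phase that comes to -43.4 kcal/mol. In the same order, you then have a reaction energy in electronic energy between the separate, relaxed molecules of the two sides at PBE0-D3(BJ)/def2-SVP//B3LYP-D3(BJ)/def2-SVP in the gas phase that comes to -51.2 kcal/mol. Next stands a reaction energy in electronic energy between the separate, relaxed molecules of the two sides at M06-2X/6-31G(d)//B3LYP-D3(BJ)/def2-SVP in the gas phase that comes to -48.1 kcal/mol. The series closes with a reaction energy in electronic energy between the separate, relaxed molecules of the two sides at ωB97M-V/def2-TZVP//B3LYP-D3(BJ)/def2-SVP in the gas phase that comes to -44.0 kcal/mol.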